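A: On seeing `O=C/[C:2](=[N:5]/[H])[O:4][CH:6]=O`, the forecaster pictured a closed loop in which H5 and H6 would be handed to each other while O4 lets go of C2.

B: Read me the loop off the drawing.

A: H5 sits on N5, and N5 is doubly bonded to C2. C2 carries O4, O4 carries the formyl carbon C6, and C6 carries H6. The products are `[H][H]`, `[N:5]#[C:2]C=O` and `O=[C:6]=[O:4]`. So H5-H6 forms, while C6-H6, C2-O4 and N5-H5 break. The reacting atoms make a ring of six atoms at the transition state.

B: How did the forecaster get from there to a barrier?

A: The forecaster reasoned that pushing out dihydrogen should be costly, since two hydrogens would have to meet while three other bonds reorganise at once. It reasoned that the six-membered arrangement should be easier than a four-centre one. The forecaster thought the aldehyde group on C2 and the departing formate fragment would both bring the barrier down.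

B: And the geometry?

A: The forecaster expected C2-O4 to be stretched but still holding on, since it thought that heavy-atom cleavage would trail the hydrogen transfers. It expected H5-H6 to be close to made, since it thought hydrogen transfers would have come a long way at the saddle point. The forecaster judged that the transition state should sit midway along the path.

B: Then to the optimised saddle point. What of the new bond between the hydrogens?

A: The calculation places H5-H6 at 1.01 Å at the transition state, against H5-H6 at 0.76 Å at the product end of the path. The blind forecast of 1.05 Å for H5-H6 at the transition state was 0.04 Å too long, which counts as a hit.

B: And the bond from carbon to oxygen?

A: It starts with C2-O4 at 1.38 Å at the reactant end of the path, and the saddle point has C2-O4 at 2.12 Å at the transition state. On that distance, the forecast of 1.95 Å for C2-O4 was 0.17 Å too short.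

B: How far have the bonds come, counted by bond order?

A: A convention is needed here: the charges are IAO charges and the bond orders are of Wiberg's kind, in the IAO basis, at B3LYP-D3(BJ)/def2-SVP. In these terms C2-O4 stands at 76% of its change in bond order at the transition state, and H5-H6 stands at 34% of its change in bond order. On the same scale, N5-H5 stands at 49% of its change in bond order, and C6-H6 stands at 46% of its change in bond order. So the guess that C2-O4 cleavage would trail the hydrogen transfers does not hold: by bond order, it leads them.

B: And the average?

A: Over all of them, the four forming and breaking bonds have made 51% of their change in bond order on average. As to where the saddle point lies, the blind forecast that the transition state would be central holds: the transition state is central.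

B: What moves in the imaginary mode?

A: The structure has a single imaginary frequency of 1215i cm-1. Within it, of the stretching of the four forming and breaking bonds in the imaginary mode, H5-H6 makes up 45%, whereas of the stretching of the four forming and breaking bonds in the imaginary mode, C2-O4 makes up 1%.

B: Now the height. State your terms before you quote anything.

A: For the energies, the level is ωB97M-V/def2-TZVP//B3LYP-D3(BJ)/def2-SVP in the gas phase and the energies are given in electronic energy, unless something else is named; a barrier is counted from the minimum at the reactant end of the path. The geometry's own level yields a barrier in electronic energy above the minimum at the reactant end of the path at B3LYP-D3(BJ)/def2-SVP in the gas phase that comes to 52.1 kcal/mol. A second functional returns a barrier in electronic energy above the minimum at the reactant end of the path at M06-2X/def2-TZVP//B3LYP-D3(BJ)/def2-SVP in the gas phase that comes to 59.3 kcal/mol.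

B: And the reference value?

A: There the climb appears as a barrier in electronic energy above the minimum at the reactant end of the path at ωB97M-V/def2-TZVP//B3LYP-D3(BJ)/def2-SVP in the gas phase that comes to 57.8 kcal/mol. The blind forecast of 53.0 kcal/mol for the barrier in electronic energy above the minimum at the reactant end of the path at ωB97M-V/def2-TZVP//B3LYP-D3(BJ)/def2-SVP in the gas phase was 4.8 kcal/mol too low.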